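Swap one group on an alkene carbon for another: how high does the barrier of a ring closure then come out?

The ethyl member runs as `[CH:7]#[N+:1][CH2-:4].CC/[CH:6]=[CH:3]/C=O>>CC[C@@H:6]1[CH:7]=[N:1][CH2:4][C@H:3]1C=O`. On the left stand `[CH:7]#[N+:1][CH2-:4]`, with its methylene end C4 on N1 and a triple bond from N1 out to C7, and the unsaturated aldehyde `CC/[CH:6]=[CH:3]/C=O`, whose double bond runs from C6, carrying the ethyl group, to C3, carrying the aldehyde group. Two bonds form, C7-C6 and C4-C3, while N1-C7 drops to a double bond and C6-C3 drops to a single bond. The product `CC[C@@H:6]1[CH:7]=[N:1][CH2:4][C@H:3]1C=O` holds one five-membered ring. The methoxy member starts from the same first partner and from `CO/[CH:6]=[CH:3]/C=O`, with a methoxy group in place of the ethyl group on C6. The change sits directly on a reacting atom: C6 gains the new bond C7-C6.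

What does the swap do to the barrier? How far have the new bonds come at each transition state, and what charge sits on each end of the old double bond?

The level is ωB97M-V/def2-TZVP//B3LYP-D3(BJ)/def2-SVP in the gas phase and the energies are given in electronic energy, unless something else is named; a barrier is counted from the separated molecules. In the calculation, from the ethyl member to the methoxy member the barrier in electronic energy above the separated molecules at ωB97M-V/def2-TZVP//B3LYP-D3(BJ)/def2-SVP in the gas phase goes up by 4.3 kcal/mol, from 3.3 kcal/mol to 7.6 kcal/mol.

Now the two transition states, one member beside the other. Charges are IAO charges and bond orders are Wiberg bond orders in the IAO basis, at B3LYP-D3(BJ)/def2-SVP. The transition state is early in both members. How far have C7-C6 and C4-C3 come at this point? The mean share of their change in bond order that the two forming bonds have made at the transition state of the methoxy member, 28%, is larger than that at the transition state of the ethyl member, 22%.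

C6 carries the swapped group and is the atom to look at next. The charge on C6 at the transition state of the methoxy member, 0.10 e, is more positive than that at the transition state of the ethyl member, -0.08 e. At the other end of the old double bond stands C3, the atom that takes up C4 and carries the aldehyde group. The charge on C3 at the transition state of the methoxy member, -0.30 e, is more negative than that at the transition state of the ethyl member, -0.24 e. As for the two carbons of the first partner and the balance between the new bonds, the two members are about the same in the charge on C7, the charge on C4 and the synchronicity, all at the transition state.

Where does each step end? For the finished ring, the reaction energy in electronic energy between the separate, relaxed molecules of the two sides at ωB97M-V/def2-TZVP//B3LYP-D3(BJ)/def2-SVP in the gas phase for the ethyl member, -72.1 kcal/mol, is lower than that for the methoxy member, -65.3 kcal/mol. The method behind the geometries has its own pair of barriers: the barrier in electronic energy above the separated molecules at B3LYP-D3(BJ)/def2-SVP in the gas phase for the ethyl member, 0.6 kcal/mol, is lower than that for the methoxy member, 5.3 kcal/mol.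

Does the charge on C3 go along with the barrier in this pair?

In this pair the lower barrier in electronic energy above the separated molecules at ωB97M-V/def2-TZVP//B3LYP-D3(BJ)/def2-SVP in the gas phase goes with the less negative charge on C3 at the transition state.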